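`CN(C)C(=O)[CH2:5][C:7](C)(C)[S@@:2](C)=[O:1]`

Notes to self on the sulfur step. C5 carries the dimethylamide group and H5. Its neighbour C7 carries two methyl groups and S2, and S2 bears a methyl group and O1. The step as drawn: `CN(C)C(=O)[CH2:5][C:7](C)(C)[S@@:2](C)=[O:1]>>CN(C)C(=O)[CH:5]=[C:7](C)C.C[S:2][OH:1]`. As drawn, from left to right, this step is a sulfoxide syn elimination. Reading the drawing, H5-O1 forms, H5-C5 breaks, C7-S2 breaks, S2-O1 drops to a single bond, and C5-C7 rises to a double bond. The sulfur leaves with O1 and H5 as one small molecule.

What to expect from the structures alone? The forecaster reasoned that two features should make this easier than a plain alkyl sulfoxide. It expected the two methyl groups on C7 to stabilize the developing double bond. It expected the amide carbonyl on C5 to make H5 acidic and to keep the new double bond in conjugation. The forecaster concluded that the barrier should sit below that of an unactivated case. For the overall balance, the forecaster reasoned that a carbon-sulfur bond and a carbon-hydrogen bond would be traded for a carbon-carbon pi bond and an oxygen-hydrogen bond. It expected a poor, weakly bound sulfenic acid on the product side. The forecaster expected the step to be uphill in electronic energy, tempered by conjugation.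

Now the energies. Here the level is ωB97M-V/def2-TZVP//B3LYP-D3(BJ)/def2-SVP in the gas phase, energies are told in electronic energy and a barrier is measured from the minimum at the reactant end of the path, save where something else is named. The calculation gives a barrier of 26.0 kcal/mol in electronic energy above the minimum at the reactant end of the path at ωB97M-V/def2-TZVP//B3LYP-D3(BJ)/def2-SVP in the gas phase. The blind forecast of 26.0 kcal/mol for the barrier in electronic energy above the minimum at the reactant end of the path at ωB97M-V/def2-TZVP//B3LYP-D3(BJ)/def2-SVP in the gas phase came out exactly right, which counts as a hit.

That is one saddle point, and it can be quoted several ways. The next correction brings in zero-point energy and gives a barrier of 22.4 kcal/mol in electronic energy with zero-point energy above the minimum at the reactant end of the path at ωB97M-V/def2-TZVP//B3LYP-D3(BJ)/def2-SVP in the gas phase. Next along comes a barrier of 22.3 kcal/mol in enthalpy above the minimum at the reactant end of the path at ωB97M-V/def2-TZVP//B3LYP-D3(BJ)/def2-SVP in the gas phase. After that comes a barrier of 22.5 kcal/mol in free energy (harmonic, 1 atm) above the minimum at the reactant end of the path at ωB97M-V/def2-TZVP//B3LYP-D3(BJ)/def2-SVP in the gas phase. The treatment of low modes after Grimme places each vibration's entropy between that of a harmonic oscillator and that of a free rotor, closer to the rotor the softer the vibration, and leaves zero-point energy and enthalpy harmonic. Those low modes give a barrier of 22.4 kcal/mol in free energy (low modes after Grimme, 1 atm) above the minimum at the reactant end of the path at ωB97M-V/def2-TZVP//B3LYP-D3(BJ)/def2-SVP in the gas phase. Switching the standard state leaves us with a barrier of 22.5 kcal/mol in free energy (harmonic, 1 M) above the minimum at the reactant end of the path at ωB97M-V/def2-TZVP//B3LYP-D3(BJ)/def2-SVP in the gas phase. Grimme's treatment with that same switch gives a barrier of 22.4 kcal/mol in free energy (low modes after Grimme, 1 M) above the minimum at the reactant end of the path at ωB97M-V/def2-TZVP//B3LYP-D3(BJ)/def2-SVP in the gas phase. Seen from the level of the geometries, going from electronic energy to free energy (harmonic, 1 atm) at B3LYP-D3(BJ)/def2-SVP in the gas phase lowers the barrier, counted from the minimum at the reactant end of the path, by 3.5 kcal/mol.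

What do other levels say on the same geometries? With the saddle point and the minima on both sides kept as optimised at B3LYP-D3(BJ)/def2-SVP, the barrier in electronic energy above the minimum at the reactant end of the path in the gas phase comes to 15.8 kcal/mol at B3LYP-D3(BJ)/def2-SVP, 19.7 kcal/mol at B3LYP-D3(BJ)/6-31G(d), 21.9 kcal/mol at M06-2X/6-31G(d), 26.1 kcal/mol at ωB97X-D/def2-TZVP and 26.0 kcal/mol at ωB97M-V/def2-TZVP. Gap by gap, with B3LYP-D3(BJ)/def2-SVP as the reference, B3LYP-D3(BJ)/6-31G(d)//B3LYP-D3(BJ)/def2-SVP gives a barrier, counted from the minimum at the reactant end of the path, that is 3.9 kcal/mol higher, in electronic energy in the gas phase. Next, with B3LYP-D3(BJ)/def2-SVP as the reference, M06-2X/6-31G(d)//B3LYP-D3(BJ)/def2-SVP gives a barrier, counted from the minimum at the reactant end of the path, that is 6.1 kcal/mol higher, in electronic energy in the gas phase. Then, with B3LYP-D3(BJ)/def2-SVP as the reference, ωB97X-D/def2-TZVP//B3LYP-D3(BJ)/def2-SVP gives a barrier, counted from the minimum at the reactant end of the path, that is 10.3 kcal/mol higher, in electronic energy in the gas phase.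

Last come the continuum models. At B3LYP-D3(BJ)/def2-SVP, in electronic energy, a conductor-like polarizable continuum model of acetonitrile in place of the gas phase raises the barrier, counted from the minimum at the reactant end of the path, by 2.1 kcal/mol. Alongside that, at B3LYP-D3(BJ)/def2-SVP, in electronic energy, the SMD (solvation model based on density) continuum model of acetonitrile in place of the gas phase raises the barrier, counted from the minimum at the reactant end of the path, by 1.5 kcal/mol. For the second medium, at B3LYP-D3(BJ)/def2-SVP, in electronic energy, a conductor-like polarizable continuum model of toluene in place of the gas phase raises the barrier, counted from the minimum at the reactant end of the path, by 1.2 kcal/mol. Then, at B3LYP-D3(BJ)/def2-SVP, in electronic energy, the SMD (solvation model based on density) continuum model of toluene in place of the gas phase moves the barrier, counted from the minimum at the reactant end of the path, by 0.6 kcal/mol: the two values count as about the same.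

Where does the step lead? The step shows a reaction energy of -2.3 kcal/mol in electronic energy between the minima at the two ends of the path at B3LYP-D3(BJ)/def2-SVP in the gas phase. It also shows a reaction energy of 7.0 kcal/mol in electronic energy between the minima at the two ends of the path at ωB97M-V/def2-TZVP//B3LYP-D3(BJ)/def2-SVP in the gas phase. The blind forecast of 8.0 kcal/mol for the reaction energy in electronic energy between the minima at the two ends of the path at ωB97M-V/def2-TZVP//B3LYP-D3(BJ)/def2-SVP in the gas phase came out 1.0 kcal/mol too high, which counts as a hit.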